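Two bonds have to be made in `CC(=O)/[CH:8]=[N+:4](/C)[O-:7].CC(C)C[C:5]#[CH:3]>>CC(=O)[C@H:8]1[N:4](C)[O:7][CH:3]=[C:5]1CC(C)C`: C8-C5 and O7-C3. Nothing in the drawing has to break outright. C8-N4 drops to a single bond, and C5-C3 drops to a double bond. The three atoms C8, N4 and O7 form a chain in the reactant on the left. N4 carries a methyl group and a formal positive charge, O7 carries a formal negative charge, and C8 carries an acetyl group and a hydrogen. In the alkyne, C3 is the end that bears hydrogen and C5 is the carbon that bears the isobutyl group. The two ends of the chain therefore meet the two alkyne carbons, with O7 going to C3 and C8 going to C5. The product has a five-membered ring of C8, N4, O7, C3 and C5, and its formal charges are gone. The step drawn here, read from left to right, is a 1,3-dipolar cycloaddition of a nitrone to an alkyne.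

The saddle point and the minima on both sides were optimised at B3LYP-D3(BJ)/def2-SVP, and every other level here is a single point on those geometries. At the saddle point the reacting atoms form a ring of five atoms, and the carbonyl group on C8 is s-trans. How high is the barrier at the level of the geometry? What do the other two levels give for the same structures? And how far does each of them stand from the first number?

Unless something else is named, barriers are counted from the separated molecules and given in electronic energy, in the gas phase, at B3LYP-D3(BJ)/def2-SVP. On that footing the calculation gives an 8.1 kcal/mol barrier in electronic energy above the separated molecules at B3LYP-D3(BJ)/def2-SVP in the gas phase. A single point with the other basis set yields a 7.2 kcal/mol barrier in electronic energy above the separated molecules at B3LYP-D3(BJ)/6-31G(d)//B3LYP-D3(BJ)/def2-SVP in the gas phase. A single point with the other functional yields a 6.8 kcal/mol barrier in electronic energy above the separated molecules at PBE0-D3(BJ)/def2-SVP//B3LYP-D3(BJ)/def2-SVP in the gas phase.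

Now the reaction energies, in the same order of levels. The level of the geometry gives a reaction energy of -47.3 kcal/mol in electronic energy between the separate, relaxed molecules of the two sides at B3LYP-D3(BJ)/def2-SVP in the gas phase. The single point with the other basis set comes to a reaction energy of -48.6 kcal/mol in electronic energy between the separate, relaxed molecules of the two sides at B3LYP-D3(BJ)/6-31G(d)//B3LYP-D3(BJ)/def2-SVP in the gas phase. The single point with the other functional comes to a reaction energy of -54.8 kcal/mol in electronic energy between the separate, relaxed molecules of the two sides at PBE0-D3(BJ)/def2-SVP//B3LYP-D3(BJ)/def2-SVP in the gas phase.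

The shifts of the barrier remain, again basis set and then functional. From B3LYP-D3(BJ)/def2-SVP to B3LYP-D3(BJ)/6-31G(d)//B3LYP-D3(BJ)/def2-SVP the barrier, counted from the separated molecules, moves by 0.9 kcal/mol: the two values count as about the same; both barriers are in electronic energy in the gas phase. Turning to the other functional, from B3LYP-D3(BJ)/def2-SVP to PBE0-D3(BJ)/def2-SVP//B3LYP-D3(BJ)/def2-SVP the barrier, counted from the separated molecules, falls by 1.3 kcal/mol; both barriers are in electronic energy in the gas phase.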